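`CC(=O)[CH:7](C(C)=O)[CH2:2][S@@:8](C)=[O:3]`

The question is which bonds change in this step and what its barrier says for a further step of its class. Two acetyl groups and H7 sit on C7, and C7 is bonded to the methylene carbon C2, which carries the sulfinyl sulfur S8: `CC(=O)[CH:7](C(C)=O)[CH2:2][S@@:8](C)=[O:3]>>CC(=O)[C:7](C(C)=O)=[CH2:2].C[S:8][OH:3]`.

As drawn, from left to right, this step is a sulfoxide syn elimination.

The reactant is a diketone with C7 as the carbon between its two carbonyl groups. S8 bears a methyl group and the oxygen O3, and it is a stereocentre as drawn. H7 passes from C7 to O3: the H7-C7 bond breaks and the H7-O3 bond forms. The C2-S8 bond breaks, S8-O3 drops to a single bond, and C7-C2 rises to a double bond. One product is an unsaturated diketone, with C2 as the methylene end of the double bond to C7. The other product is methanesulfenic acid, in which the former H7 stands on O3 and O3 on S8.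

One level serves throughout, B3LYP-D3(BJ)/def2-SVP, and the energies are electronic; a barrier is counted from the reactant at its lowest located minimum; a solvent model enters by single points alone, on the geometries optimised in the gas phase. For this step a barrier of 10.8 kcal/mol in a conductor-like polarizable continuum model of acetonitrile stands beside one of 11.2 kcal/mol in the SMD (solvation model based on density) continuum model of acetonitrile, and the shift is +0.4 kcal/mol. With 117 steps of this class counted, eight of ten shifts lie from -1.0 kcal/mol to -0.4 kcal/mol, around a median of -0.7 kcal/mol; this step does not belong to those counted and lies above that span. Should a further step of the class come up, take 0.7 kcal/mol off the value in the conductor-like model of acetonitrile, and the result estimates that step's barrier in the SMD model of acetonitrile, plus or minus 0.3 kcal/mol (so far does the span reach from its median); no error of a continuum model is in that margin, only the spread of the shift. Worked through for this step, 10.8 kcal/mol less 0.7 kcal/mol equals 10.1 kcal/mol; the calculation in the SMD model of acetonitrile gives 11.2 kcal/mol, and that leaves 1.1 kcal/mol, outside the margin; with nothing taken off the gap would be 0.4 kcal/mol: on this step the rule does worse than leaving the barrier as it is. The def2-SVP basis is too small for the bonds of oxidised sulfur. On the same geometries the more reliable ωB97M-V/def2-TZVP puts this step's gas-phase barrier 7.8 kcal/mol higher than B3LYP-D3(BJ)/def2-SVP does.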